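The forecaster saw only the structures, the bonds that change, the level, the medium and what was asked. Every number of the calculation stayed hidden from it. The step as drawn is `CO[Si](OC)(OC)/[CH:7]=[CH:6]/[O:8][CH2:5][CH:3]=[CH2:4]>>CO[Si](OC)(OC)[C@H:7]([CH2:4][CH:3]=[CH2:5])[CH:6]=[O:8]`. As drawn, from left to right, this step is a Claisen-type [3,3]-sigmatropic rearrangement of an allyl vinyl or allyl aryl ether, sulfide or amine.

In the reactant a silicon atom with three methoxy groups is bonded to C7. C7 is double-bonded to C6, C6 carries O8, and O8 leads through C5 to C3, which is double-bonded to the end carbon C4. C7-C4 forms and O8-C5 breaks. C6-O8 rises to a double bond and C5-C3 rises to a double bond, while C7-C6 and C3-C4 each drop to a single bond. At the transition state the reacting atoms C7, C6, O8, C5, C3 and C4 form a ring of six atoms in a boat: they lie roughly as in the boat form of cyclohexane.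

The trimethoxysilyl group on C7 was thought to be the only substituent of note. The forecaster reasoned that C7 should become carbanion-like at the transition state. A silicon group on that carbon was thought to hold negative charge well. The forecaster concluded that the group should lower the barrier slightly and should loosen the transition state. In such a structure the carbon-oxygen bond should be stretched and the new carbon-carbon bond should still be long. The forecaster judged that bond order should be transferred to a like degree in each bond, so the transition state should be central. The boat was expected to change that balance only slightly. Eclipsing and poor overlap between the two central atoms should make the boat cost more than a chair for the same substrate. The forecaster reasoned that the boat barrier should be the chair barrier of a simple allyl vinyl ether plus that cost.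

The height of the climb comes up now, and with it the convention for the energies of this account. Unless something else is named, an energy here is an electronic energy at ωB97M-V/def2-TZVP on geometries from B3LYP-D3(BJ)/def2-SVP in the gas phase and a barrier is counted from the reactant at its lowest located minimum. The surrounding medium is one matter to settle at the start. The barrier, counted from the reactant at its lowest located minimum, falls by 1.8 kcal/mol on the way from the gas phase into the SMD (solvation model based on density) continuum model of acetonitrile, at B3LYP-D3(BJ)/def2-SVP, in electronic energy. The barrier, counted from the reactant at its lowest located minimum, moves by 0.9 kcal/mol on the way from the gas phase into the SMD (solvation model based on density) continuum model of toluene, at B3LYP-D3(BJ)/def2-SVP, in electronic energy: the two values count as about the same. The height itself comes next. On the geometries optimised at B3LYP-D3(BJ)/def2-SVP, the saddle point's and those of the minima on both sides, the barrier in electronic energy above the reactant at its lowest located minimum in the gas phase comes to 33.1 kcal/mol at B3LYP-D3(BJ)/def2-SVP, 40.7 kcal/mol at M06-2X/6-31G(d), 36.8 kcal/mol at PBE0-D3(BJ)/def2-SVP, 38.0 kcal/mol at ωB97X-D/6-311+G(d,p) and 39.2 kcal/mol at ωB97M-V/def2-TZVP. The blind forecast of 33.0 kcal/mol for the barrier in electronic energy above the reactant at its lowest located minimum at ωB97M-V/def2-TZVP//B3LYP-D3(BJ)/def2-SVP in the gas phase turned out 6.2 kcal/mol too low. Across the whole step, the two ends are separated by a -15.0 kcal/mol reaction energy between the reactant and the product, each at its lowest located minimum, in electronic energy at ωB97M-V/def2-TZVP//B3LYP-D3(BJ)/def2-SVP in the gas phase.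

The geometry of the saddle point is the next question. The motion across it is carried by a single imaginary frequency of 399i cm-1. Along the path the bonds change in one stage. C7-C4 makes up 41% of the stretching of the two forming and breaking bonds in the imaginary mode, and O8-C5 makes up 59% of the stretching of the two forming and breaking bonds in the imaginary mode. For the forming bond, the path ends at a C7-C4 distance of 1.55 Å at the product end of the path, and the saddle point has a C7-C4 distance of 2.42 Å at the transition state. The forecast of 2.30 Å for C7-C4 turned out 0.12 Å too short, which counts as a hit. For the breaking bond, the path opens with an O8-C5 distance of 1.42 Å at the reactant end of the path, and the saddle point has an O8-C5 distance of 2.01 Å at the transition state. The forecast of 2.00 Å for O8-C5 turned out 0.01 Å too short, which counts as a hit.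

Electron distribution gives a second view of the same structure. Bond orders are Wiberg bond orders in the IAO basis and charges are IAO charges, at B3LYP-D3(BJ)/def2-SVP. The saddle point carries a bond order of 0.29 for C7-C4 at the transition state and a bond order of 0.36 for O8-C5. It also carries a bond order of 1.45 for C6-O8 and a bond order of 1.43 for C5-C3. Beside these stand a bond order of 1.46 for C7-C6 and a bond order of 1.53 for C3-C4. Charges on the atoms of the breaking bond come as pairs, the reactant end beside the saddle point. One pair is -0.32 e on O8 at the reactant end of the path and -0.42 e on O8 at the transition state. The other pair is -0.04 e on C5 at the reactant end of the path and -0.12 e on C5 at the transition state. How far the bonds have come is the remaining question. C7-C4 stands at 29% of its change in bond order, and O8-C5 stands at 61% of its change in bond order. Bond order is thus transferred less evenly than the forecaster expected, with O8-C5 ahead of C7-C4. The two forming and breaking bonds have made 45% of their change in bond order on average, with a synchronicity of 0.65 at the transition state. The blind forecast that the transition state would be central holds: the transition state is central.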